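Which bonds have to be made and broken here? Read them off the labelled atoms of the reaction: `CC(C)[C:3](=[O:4])[N-:7][N+:9]#[C:5]c1ccccc1>>CC(C)[c:3]1[o:4][c:5](-c2ccccc2)[n:9][n:7]1`. The step drawn here, read from left to right, is a ring closure of an N-acyl nitrile imine to a 1,3,4-oxadiazole.

Take the bond to be made. It is C5-O4, the one new connection between atoms in the whole step. Three further bonds keep their atoms and change their order, so in the strict sense nothing is broken at all. C3-O4 drops to a single bond. N7-C3 rises to a double bond. C5-N9 drops from a triple bond to a double bond.

What do you have on the left? Walk along the chain of heavy atoms, starting from the oxygen. O4 is the carbonyl oxygen, doubly bonded to C3. C3 carries an isopropyl group and has a single bond to N7. N7 bears a formal negative charge and is bonded to N9. N9 bears a formal positive charge and is triply bonded to C5, and C5 carries a phenyl ring. That gives you a chain of five atoms, O4, C3, N7, N9 and C5, with its two ends still unconnected.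

Does a hydrogen move? No, the isopropyl group and the phenyl ring are the same on both sides of the arrow.

What is new on the right? Closing C5-O4 joins the two ends of the chain into a five-membered ring, with O4 between C3 and C5 and with N7 and N9 side by side. In that ring C3 bears the isopropyl group, C5 bears the phenyl ring, and the formal charges on N7 and N9 are gone.

Counted from the reactant at its lowest located minimum; in this class one molecule passes through the saddle point; all at B3LYP-D3(BJ)/def2-SVP in the gas phase, the geometries and harmonic frequencies too. The energy that vibrations keep at absolute zero, the zero-point energy, differs between starting point and saddle point: that difference is added. A correction of -0.3 kcal/mol leads from 6.8 kcal/mol in electronic energy to 6.5 kcal/mol with zero-point energy. In the 97 reactions counted for this class the median correction is -0.4 kcal/mol, four in five from -0.5 kcal/mol to -0.3 kcal/mol. What to try on a further reaction of the class: take off 0.4 kcal/mol, allow a margin of 0.1 kcal/mol; at least four cases in five stayed inside that. For this reaction the median correction gives 6.4 kcal/mol, the computed barrier 6.5 kcal/mol: a gap of 0.1 kcal/mol, inside the margin.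

How often such an estimate holds was counted on some computed cases of the class; for further cases it may hold less often.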